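A: Read the groups off `COc1cccc(/[N:5]=[C:8](\C)[O:3][C:2](C)=O)c1>>COc1cccc([N:5]([C:8](C)=[O:3])[C:2](C)=O)c1`: N5 carries a phenyl ring with a methoxy group meta to the nitrogen, C8 carries a methyl group, and C2 carries a methyl group and a carbonyl oxygen.

B: And what links them on the left?

A: N5 is double-bonded to C8, C8 is single-bonded to O3, and O3 is single-bonded to C2. The chain from N5 to C2 therefore runs through two atoms, C8 and O3.

B: What stands on the right?

A: There N5 has three carbon neighbours: the ring carbon, C8 and C2. C8 is a carbonyl carbon with O3 as its oxygen, and it keeps its methyl group. Two acetyl groups stand on one nitrogen.

B: Does any atom enter or leave?

A: None. Left and right are isomers, and the phenyl ring and the methoxy group stand unchanged.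

B: Which bonds have to change?

A: N5-C2 forms and O3-C2 breaks, which carries the acetyl group from oxygen to nitrogen. In the same step, C8-O3 rises to a double bond and C8-N5 drops to a single bond.

B: So C8 trades its double bond to N5 for one to O3?

A: Yes, and C2 is the atom that changes partner: O3 on the left, N5 on the right.

B: How high is the pass for that shift, and what does the number rest on?

A: No structure was relaxed in a solvent: each number there rests on single points at the gas-phase geometries and is set against the gas phase; energies are electronic, at B3LYP-D3(BJ)/def2-SVP, the barrier counted from the minimum at the reactant end of the path; 0.5 kcal/mol or less counts as about the same.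

B: The reactant end here is the structure with C2 bonded to O3.

A: This shift of the acetyl group from O3 to N5 comes out with a barrier of 16.5 kcal/mol in the gas phase.

B: In acetonitrile the conductor-like model lowers the barrier by 0.7 kcal/mol and SMD lowers it by 1.1 kcal/mol.

A: In toluene the conductor-like model lowers the barrier by 0.3 kcal/mol and SMD lowers it by 1.0 kcal/mol: the first counts as about the same as in the gas phase.

B: In the conductor-like model the barrier comes out about the same in acetonitrile and in toluene: 0.4 kcal/mol apart.

A: Charges are IAO charges. The labelled atoms are N5, the nitrogen on the phenyl ring, O3, the oxygen between C8 and C2, C8, the carbon bearing one methyl group, and C2, the carbonyl carbon of the acetyl group; at these atoms N5-C2 forms, O3-C2 breaks, C8-O3 rises to a double bond and C8-N5 drops to a single bond. At the transition state the labelled atoms bear about as much charge, signs aside, as at the reactant end of the path. Take 100 steps computed alike whose labelled atoms bear about as much charge, signs aside, at the transition state: acetonitrile in the conductor-like model lowers the barrier in 46 of them, leaves it about the same in 36 and raises it in 18; this step is among the 46 with the lower barrier; in SMD acetonitrile lowers this step's barrier.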